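`CC(=O)[N-:1]/[N+:6](C)=[N:4]/C.C[CH:8]=[CH2:2]>>CC(=O)[N:1]1[N:6](C)[N:4](C)[C@H:8](C)[CH2:2]1`

`CC(=O)[N-:1]/[N+:6](C)=[N:4]/C.CO[CH:8]=[CH2:2]>>CO[C@H:8]1[N:4](C)[N:6](C)[N:1](C(C)=O)[CH2:2]1`

The two reactions drawn here belong to one class: read from left to right, each is a 1,3-dipolar cycloaddition of an azimine to an alkene.

The single change between the two structures sits on C8 of the alkene: the methyl member carries a methyl group there, and the methoxy member carries a methoxy group, joined through its oxygen. C8 is itself a reacting atom, one that gains a bond to nitrogen. The alkene is propene in the methyl member and methyl vinyl ether in the methoxy member. Its other carbon, C2, is a bare methylene end. The azimine partner is identical in both: a chain of three nitrogens, N1, N6 and N4. N1 bears the negative charge and an acetyl group, N6 in the middle bears the positive charge and a methyl group, and N4 bears a methyl group and is double-bonded to N6. In both members two bonds form, N4-C8 and N1-C2. N4-N6 drops to a single bond, and C8-C2 drops to a single bond. Each product is a saturated five-membered ring of N1, N6, N4, C8 and C2, with three nitrogens in a row and two carbons. The acetyl group stays on N1, the methyl groups stay on N6 and N4, and C8 keeps the methyl group or the methoxy group.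

Every barrier below is computed at B3LYP-D3(BJ)/def2-SVP in the gas phase; for either member a barrier is the height above the separated molecules; a gap is called only where it is larger than 1.0 kcal/mol; no structure is optimised anew for the other kind of energy: geometries and harmonic frequencies are those of B3LYP-D3(BJ)/def2-SVP; the free energies are for 298.15 K, each molecule taken as an ideal gas at 1 atm; the free energy, unlike the electronic energy, counts that two separate molecules give up free motion to reach one saddle point. In electronic energy one finds a barrier of 6.0 kcal/mol for the methyl member and of 8.1 kcal/mol for the methoxy member; the gap is 2.1 kcal/mol, and the lower barrier is the methyl member's. For the methyl member the barrier in free energy is 21.3 kcal/mol, for the methoxy member it is 23.2 kcal/mol; between the two lies a gap of 1.9 kcal/mol, the methyl member being the lower. Between electronic energy and free energy the two barriers move by +15.3 kcal/mol (the methyl member) and +15.1 kcal/mol (the methoxy member): the gap (the methoxy member's barrier less the methyl member's) goes from +2.1 kcal/mol to +1.9 kcal/mol and so moves by 0.2 kcal/mol. With 192 pairs of 165 reactions of this class counted, a single barrier moves by a median of 15.6 kcal/mol, the gap of a pair by a median of 0.5 kcal/mol, signs left aside; eight of ten gaps stay within 0.9 kcal/mol; the order that is called in electronic energy, in 120 pairs, stands in free energy in 101, is turned round in none and is too close to call in 19; this pair is one of those counted. Turning to a further pair of the class, the gap in electronic energy carries over to free energy as it is, within 0.9 kcal/mol in eight cases of ten; a single barrier is another matter: its median move, 15.6 kcal/mol, is at least twice the gap's, 0.5 kcal/mol; the 0.9 kcal/mol comes from the spread of the gaps' moves and says nothing of the error of the harmonic treatment. This pair's gap moves by 0.2 kcal/mol, within the allowance of 0.9 kcal/mol; the order of the two holds, with the methyl member the lower in electronic energy as in free energy.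

How often such an estimate holds was counted on some computed cases of the class; for further cases it may hold less often.

Outside that comparison, on the same geometries, the more reliable ωB97M-V/def2-TZVP gives electronic barriers of 13.0 kcal/mol for the methyl member and 15.8 kcal/mol for the methoxy member.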